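`CC(N)[CH2:5][NH:6][CH:9](C)[CH:2](C)C`

Let us draw the ring on the board: H5, C5, N6, C9 and C2, five atoms, and every bond that changes lies among them. The starting amine is `CC(N)[CH2:5][NH:6][CH:9](C)[CH:2](C)C`. C5 is the methylene carbon next to N6 and carries H5. On the other side of N6 sits C9, which bears a methyl group and the isopropyl carbon C2. The products are `C[C@@H](N)/[CH:5]=[NH+:6]\[CH-:9]C` and `C[CH2:2]C`.

We read the changes off the drawing. C9-C2 breaks, and the isopropyl group leaves. C5-H5 breaks, and C2-H5 forms, so the leaving carbon takes the hydrogen with it and goes off as propane. In the nitrogen fragment as drawn, C5-N6 rises to a double bond, N6 carries a positive formal charge and C9 a negative one.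

What do we want to know? How high is the top of the path, and where along the path does it lie? At that top, which of the two breaking bonds has come further? And where do the three bonds stand at a point on the way up and at the product end?

Two conventions go in the corner of the board. For the energies, barriers are counted from the minimum at the reactant end of the path; unless something else is named they are given in electronic energy, in the gas phase, at B3LYP-D3(BJ)/def2-SVP. For the bonds, bond orders are Wiberg bond orders in the IAO basis.

We walk from the reactant end and stop at a point on the climb, with our eyes on the carbon-carbon distance and on the gap between H5 and C2: 51% into the stretch of the path in which the bonds change, the electronic energy at B3LYP-D3(BJ)/def2-SVP in the gas phase stands at 66.8 kcal/mol above the minimum at the reactant end of the path; C2-H5 is 1.92 Å long (bond order 0.08), C9-C2 is 2.53 Å long (0.59), C5-H5 is 1.10 Å long (0.86).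

Now for the position of the saddle point. In the calculation, the transition state lies at 71% of the stretch of the path in which the bonds change. Judged by how far the bond changes have come, the transition state is central. For the comparison of the two breaking bonds we have a computed statement: at the transition state, C5-H5 is less advanced than C9-C2. As to the form of the profile, the path has a single stage.

Then the height. The path's own top corresponds to a barrier of 75.3 kcal/mol in electronic energy above the minimum at the reactant end of the path at B3LYP-D3(BJ)/def2-SVP in the gas phase. A single-point energy on the same geometries yields a barrier of 84.6 kcal/mol in electronic energy above the minimum at the reactant end of the path at ωB97M-V/def2-TZVP//B3LYP-D3(BJ)/def2-SVP in the gas phase.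

What remains is the far side. There we look at whether the former H5 now belongs to C2, at what is left between C9 and C2, and at the energy where the two fragments still lie next to each other: 99% into the stretch of the path in which the bonds change, the electronic energy at B3LYP-D3(BJ)/def2-SVP in the gas phase stands at 55.9 kcal/mol above the minimum at the reactant end of the path; C2-H5 is 1.09 Å long (bond order 0.88), C9-C2 is 2.82 Å long (0.03), C5-H5 is 1.87 Å long (0.06).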